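I read the bonds off `OC1=C/C(=N\c2c([c:1]ccc2)OC[CH:5]=[CH2:4])c2ccccc2C1=O>>c12C(=O)C(O)=C/C(=N\c3c4OC[CH:5][CH2:4][c:1]4ccc3)c1cccc2`. C4-C1 has to form. C4-C5 becomes a single bond. Nothing in the drawing has to break. That is my list, and I commit to it.

In kind, the step is a closure of a six-membered ring by an aryl radical at an allyl group.

Now the neighbours. C1 is a ring carbon with no hydrogen and no substituent. One of its ring neighbours carries the ether oxygen. That oxygen is joined to a methylene group, and the methylene to C5. C5 bears one hydrogen, and C4 is the terminal methylene carbon. The next ring carbon along from the oxygen carries the imine nitrogen. Beyond that nitrogen sit the ketone and the hydroxy group, and the drawing changes nothing there.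

I trace the new ring: C1, its neighbour, the oxygen, the methylene, C5, C4, and back to C1. In the product C5 has one hydrogen and the unpaired electron.

Two questions come next. How close are C4 and C1 in the transition state? How far has the double bond stretched there?

The reactant's double bond comes with C4-C5 of length 1.32 Å at the start of the path. The computation shows C4-C1 of length 2.32 Å at the transition state, alongside a C4-C5 distance of 1.34 Å at the transition state. Then I note C4-C1 of length 1.51 Å at the end of the path, beside C4-C5 at 1.48 Å at the product end of the path.

Now the energies, under one convention: gas-phase electronic energy is meant, counted from the path's first minimum. The origin of both geometries and energies is a neural network potential, OrbMol v2.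

How high is the climb? I get a barrier of 7.6 kcal/mol. The path was traced from one initial conformer.

And where does the step finish? The computation returns a reaction energy of -38.3 kcal/mol, between the minima at either end. The potential was fitted to ωB97M-V in def2-TZVPD.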